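The ring of atoms in which the bonds change can be read from `C1CC1[N+:1](=[CH2:6])[O-:5].C[C:8]#[C:7]Br>>C[C:8]1=[C:7](Br)[O:5][N:1](C2CC2)[CH2:6]1`: at the saddle point the five reacting atoms N1, O5, C7, C8 and C6 form it. On the left stands the nitrone `C=[N+]([O-])C1CC1`, with the alkyne `CC#CBr` as its partner, and the product on the right is `CC1=C(Br)ON(C2CC2)C1`. As drawn, from left to right, this step is a 1,3-dipolar cycloaddition of a nitrone to an alkyne.

Going through the nitrone atom by atom: C6 is a methylene end, carrying two hydrogens and nothing else besides its double bond to N1. N1 has a formal positive charge and three neighbours: C6, O5 and a cyclopropyl group. That cyclopropyl ring has three carbons. O5 has a formal negative charge and one neighbour, N1.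

Now the alkyne. C7 and C8 are joined by a triple bond. C7 carries bromine, and C8 carries a methyl group. Neither alkyne carbon has a hydrogen on it.

Two bonds form: C6-C8 and O5-C7. As drawn, nothing breaks outright. C6-N1 drops to a single bond. C8-C7 goes from a triple bond to a double bond in the product. Oxygen O5 therefore goes onto the carbon with the bromine, and the methylene carbon C6 goes onto the carbon with the methyl group.

Counting neighbours is a useful check on the drawing. O5 goes from one neighbour to two, C6 from three to four, and C7 and C8 from two to three each. N1 keeps three.

The product is a five-membered ring, running O5, N1, C6, C8, C7 and back to O5. It has one double bond, between C7 and C8, and no formal charges remain. Every substituent stays where it was: bromine on C7, methyl on C8, cyclopropyl on N1. No hydrogen moves, and no atom leaves, so the product holds all the atoms of the two partners.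

Energies are electronic, at B3LYP-D3(BJ)/def2-SVP in the gas phase, counted from the complex of the two partners; how far a bond has come means the share made of its change in Wiberg bond order between the path's two ends. This step's barrier is 14.9 kcal/mol and its reaction energy -44.6 kcal/mol. The saddle point in numbers: C6-C8 2.21 Å (bond order 0.32) and O5-C7 2.16 Å (bond order 0.28). At the saddle point the two forming bonds have come 30% of their way on the mean; its class, 223 steps computed alike, has a median of 31%, with eight of ten from 28% to 33%: this step lies inside that span. Halved at the median of their reaction energies, -43.3 kcal/mol, these steps show a median of 29% at the saddle points of the more downhill half and of 32% in the other half: in this class the bonds have come less far at the saddle points of the more downhill steps; this step is of the more downhill half. Three classes, computed alike and ordered by their median reaction energies, each with that median and, behind it, the median of how far the bonds have come at its saddle points: this step's class, 223 steps: -43.3 kcal/mol, 31%; a transfer of two hydrogens from an amine borane to a carbonyl group, 97 steps: -15.3 kcal/mol, 38%; an azide-tetrazole ring closure, 382 steps: +0.9 kcal/mol, 36%. In this step's class the bonds have come within 3 points of the class's median in eight of ten or more of the steps: so much to allow for on a next step of the class; less far the more downhill that next step is. At the more reliable ωB97M-V/def2-TZVP the median reaction energy for the azide-tetrazole ring closure would be about -5 kcal/mol in place of +0.9 kcal/mol, so over half of the steps counted for it are downhill, not uphill.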